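`C[C:4](=O)[O:6]/[CH:1]=[CH:3]\[CH:8]=[N:5]\C1CCCC1`

N5-C4 has to be made and O6-C4 has to be broken, and you can read both off the reaction as drawn: `C[C:4](=O)[O:6]/[CH:1]=[CH:3]\[CH:8]=[N:5]\C1CCCC1>>C[C:4](=O)[N:5](C1CCCC1)/[CH:8]=[CH:3]\[CH:1]=[O:6]`. As drawn, from left to right, this step is a 1,5-shift of an acyl group from oxygen to nitrogen.

What are you looking at on the left? The molecule is the acetate ester of an enol. C4 is the carbonyl carbon of the acetyl group: it bears a methyl group and a carbonyl oxygen, and a single bond ties it to O6. O6 in turn is singly bonded to C1. From there an unsaturated chain runs on: C1 is double-bonded to C3, C3 is single-bonded to C8, and C8 is double-bonded to N5. C1, C3 and C8 each carry one hydrogen. N5 is an imine nitrogen, and besides C8 it bears the cyclopentyl group.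

Where does the acyl group land? Walk along the chain from the oxygen: O6, C1, C3, C8, N5, five atoms, with the acetyl group leaving one end and arriving at the other.

What happens to the bonds in between? Four of them change. C8-C3 rises to a double bond, and C1-O6 rises to a double bond. N5-C8 drops to a single bond, and C3-C1 drops to a single bond.

And what is new on the right? N5 is now an amide nitrogen: it bears the acetyl group, the cyclopentyl group and C8. C1 is now an aldehyde carbon, with O6 as its carbonyl oxygen.

On geometries from B3LYP-D3(BJ)/def2-SVP throughout: electronic energies in the gas phase, with barriers from the reactant at its lowest located minimum. Between B3LYP-D3(BJ)/def2-SVP and B3LYP-D3(BJ)/def2-TZVP this step's barrier moves by +2.3 kcal/mol: from 14.4 kcal/mol to 16.7 kcal/mol. Over 106 steps of the class, computed alike, that change has a median of +2.0 kcal/mol; its middle eight tenths run from +0.8 kcal/mol to +2.5 kcal/mol: this step lies inside that span. What to allow for on a next step of this class computed alike: 1.2 kcal/mol around the barrier at B3LYP-D3(BJ)/def2-SVP with the class's median added, as in eight of ten or more of these steps. For this step the sum is 16.4 kcal/mol and the barrier at B3LYP-D3(BJ)/def2-TZVP 16.7 kcal/mol: 0.3 kcal/mol apart, within the allowance; taken as it is, the barrier at B3LYP-D3(BJ)/def2-SVP misses that at B3LYP-D3(BJ)/def2-TZVP by 2.3 kcal/mol; this step is one of the 106 steps counted.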